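`C[Si](C)(C)[C@@H:1]([O:2][CH:4]=[CH2:3])[CH:6]=[CH2:7]`

A: Take the ring of atoms in which the bonds change: C1, O2, C4, C3, C7 and C6. In the reactant `C[Si](C)(C)[C@@H:1]([O:2][CH:4]=[CH2:3])[CH:6]=[CH2:7]` these six atoms form an open chain. O2 links C1 to the vinyl group made of C4 and C3, and C1 also carries the second vinyl group, C6 and C7, next to the trimethylsilyl group.

B: And the two chain ends are C3 and C7, both terminal methylene carbons. What happens between them?

A: C3-C7 forms, and on the opposite side O2-C1 breaks. Along the chain, C4-O2 rises to a double bond and C1-C6 rises to a double bond, while C3-C4 drops to a single bond and C6-C7 drops to a single bond. The product is the aldehyde `C[Si](C)(C)/[CH:1]=[CH:6]\[CH2:7][CH2:3][CH:4]=[O:2]`, with silicon now on an alkene carbon.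

B: So six bonds change in the same step. What shape do the reacting atoms take at the saddle point?

A: A ring of six atoms, in a boat shape. The saddle point and the minima on both sides were optimised at B3LYP-D3(BJ)/def2-SVP, and each of the other levels is a single point on those geometries.

B: Then I have three questions. How high is the barrier at the level of the geometries? What do the other levels make of the same saddle point? By how much does each one move the number?

A: One convention to start with: energies are given in electronic energy at B3LYP-D3(BJ)/def2-SVP in the gas phase, unless something else is named, and a barrier is counted from the reactant at its lowest located minimum. For the climb itself the calculation gives a 28.9 kcal/mol barrier in electronic energy above the reactant at its lowest located minimum at B3LYP-D3(BJ)/def2-SVP in the gas phase.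

B: Go on to the other levels, one after another.

A: Next the calculation gives a 39.0 kcal/mol barrier in electronic energy above the reactant at its lowest located minimum at M06-2X/def2-SVP//B3LYP-D3(BJ)/def2-SVP in the gas phase. With the other basis set it gives a 37.6 kcal/mol barrier in electronic energy above the reactant at its lowest located minimum at M06-2X/def2-TZVP//B3LYP-D3(BJ)/def2-SVP in the gas phase. The remaining level yields a 33.0 kcal/mol barrier in electronic energy above the reactant at its lowest located minimum at PBE0-D3(BJ)/def2-SVP//B3LYP-D3(BJ)/def2-SVP in the gas phase.

B: And the energy of the aldehyde against the vinyl ether?

A: At the level of the geometries the calculation gives a reaction energy of -19.6 kcal/mol in electronic energy between the separate, relaxed molecules of the two sides at B3LYP-D3(BJ)/def2-SVP in the gas phase. In the same order as above, it then gives a reaction energy of -18.0 kcal/mol in electronic energy between the separate, relaxed molecules of the two sides at M06-2X/def2-SVP//B3LYP-D3(BJ)/def2-SVP in the gas phase, followed by a reaction energy of -16.8 kcal/mol in electronic energy between the separate, relaxed molecules of the two sides at M06-2X/def2-TZVP//B3LYP-D3(BJ)/def2-SVP in the gas phase. The last entry is a reaction energy of -20.8 kcal/mol in electronic energy between the separate, relaxed molecules of the two sides at PBE0-D3(BJ)/def2-SVP//B3LYP-D3(BJ)/def2-SVP in the gas phase.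

B: Now the shifts in the barrier, again in that order.

A: According to the calculation, set against B3LYP-D3(BJ)/def2-SVP, M06-2X/def2-SVP//B3LYP-D3(BJ)/def2-SVP raises the barrier, counted from the reactant at its lowest located minimum, by 10.1 kcal/mol, both in electronic energy in the gas phase. Likewise, set against B3LYP-D3(BJ)/def2-SVP, M06-2X/def2-TZVP//B3LYP-D3(BJ)/def2-SVP raises the barrier, counted from the reactant at its lowest located minimum, by 8.8 kcal/mol, both in electronic energy in the gas phase. And finally, set against B3LYP-D3(BJ)/def2-SVP, PBE0-D3(BJ)/def2-SVP//B3LYP-D3(BJ)/def2-SVP raises the barrier, counted from the reactant at its lowest located minimum, by 4.1 kcal/mol, both in electronic energy in the gas phase.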